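On the board we have the step as drawn: `Fc1cccc([C:1](/[CH:6]=[CH:7]\[CH3:2])=[O:5])c1>>Fc1cccc(/[C:1](=[CH:6]/[CH:7]=[CH2:2])[OH:5])c1`. On the left, C1 carries a fluorinated benzene ring and a double bond to O5. Next to C1 stands C6, joined by a double bond to C7, and C7 carries the methyl carbon C2, which holds H2. At H2, the drawing tells us that H2-O5 forms and H2-C2 breaks. Around them the chain shifts its bonds: C2-C7 rises to a double bond, C7-C6 drops to a single bond, C6-C1 rises to a double bond, and C1-O5 drops to a single bond. The step drawn here, read from left to right, is a [1,5] sigmatropic shift of hydrogen from a methyl group, cis to the carbonyl group, to the oxygen of an enone or enal, giving a dienol.

Now we ask what one would expect from these structures. The forecaster reasoned that H2 could reach O5 through one cyclic transition state with no intermediate, so the path should run in one stage. The forecaster argued that a carbon-hydrogen bond must break with no external base, and that the dienol should lie above the ketone. Both points should push the transition state upward. It pictured H2 shared between two heavy atoms at the saddle, so the two bonds should change together. It reasoned that hydrogen transfers of this kind place the saddle near the middle of the journey of H2, so the transition state should be central.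

Two conventions go on the board next. Unless the sentence names something else, read every energy as electronic energy at B3LYP-D3(BJ)/def2-SVP in the gas phase and every barrier as measured from the minimum at the reactant end of the path. We also note that the bond orders are of Wiberg's kind, in the IAO basis.

How many stages does the calculation find along the path? The blind forecast that the path would run in one stage holds: the path has a single stage. We watch H2 between C2 and O5: 23% of the way along the stretch of the path in which the bonds change, the electronic energy at B3LYP-D3(BJ)/def2-SVP in the gas phase lies 17.7 kcal/mol above the minimum at the reactant end of the path; H2-O5 measures 1.56 Å (bond order 0.14), H2-C2 measures 1.15 Å (0.76).

Where does the transition state lie? The transition state is reached at 42% of the stretch of the path in which the bonds change. And how far have the bond changes come there? The blind forecast that the transition state would be central holds: judged by how far the bond changes have come at the transition state, 53% on average (under 40% early, over 60% late), the transition state is central; the per cent of the stretch says where it lies on the way, which is another measure. What of the sequence at H2? The blind forecast that the two bonds would change together along the path is left without a verdict here.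

How high is that saddle? The calculation gives a barrier of 30.3 kcal/mol at ωB97M-V/def2-TZVP//B3LYP-D3(BJ)/def2-SVP in the gas phase, in electronic energy, above the minimum at the reactant end of the path. Beside it stands a barrier of 27.2 kcal/mol at B3LYP-D3(BJ)/def2-SVP in the gas phase, in electronic energy, above the minimum at the reactant end of the path. The blind forecast of 33.0 kcal/mol for the barrier in electronic energy above the minimum at the reactant end of the path at B3LYP-D3(BJ)/def2-SVP in the gas phase turned out 5.8 kcal/mol too high.

We return to H2, C2 and O5 at a second point: 97% of the way along the stretch of the path in which the bonds change, the electronic energy at B3LYP-D3(BJ)/def2-SVP in the gas phase lies 13.6 kcal/mol above the minimum at the reactant end of the path; H2-O5 measures 0.98 Å (bond order 0.77), H2-C2 measures 1.89 Å (0.07). From the point at 97% of that stretch the energy has 3.8 kcal/mol yet to fall to the minimum at the product end of the path. The step as drawn has a reaction energy of 9.8 kcal/mol at B3LYP-D3(BJ)/def2-SVP in the gas phase, in electronic energy, between the minima at the two ends of the path.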